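In `CC[N+:4](=[CH2:5])[O-:3].CCOC[C:7]#[CH:8]>>CCOC[C:7]1=[CH:8][CH2:5][N:4](CC)[O:3]1`, C5 carries two hydrogens, and N4, next to it, carries an ethyl group and O3. On the other partner, C8 bears one hydrogen, and C7 bears a methylene group that leads through an ether oxygen to an ethyl group. As drawn, from left to right, this step is a 1,3-dipolar cycloaddition of a nitrone to an alkyne. Two bonds form, C5-C8 and O3-C7, and a ring of five atoms closes; C5-N4 drops to a single bond and C8-C7 drops to a double bond.

The forecaster reasoned that a small nitrone with only hydrogens on C5 and no conjugating substituent should be among the most reactive of its kind. The forecaster judged that the ether oxygen would exert only a mild inductive pull on the triple bond. Both points were expected to keep the electronic barrier down. The forecaster argued that the weak second pi bond of the alkyne and the relieved charge separation of the dipole should make the reaction strongly downhill.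

For the numbers that follow, unless the sentence names something else, read every energy as electronic energy at ωB97M-V/def2-TZVP on geometries from B3LYP-D3(BJ)/def2-SVP in the gas phase and every barrier as measured from the separated molecules. The saddle point stands at a 12.5 kcal/mol barrier in electronic energy above the separated molecules at ωB97M-V/def2-TZVP//B3LYP-D3(BJ)/def2-SVP in the gas phase. On the height of this barrier, the blind forecast of 13.0 kcal/mol for the barrier in electronic energy above the separated molecules at ωB97M-V/def2-TZVP//B3LYP-D3(BJ)/def2-SVP in the gas phase turned out 0.5 kcal/mol too high, which counts as a hit.

Zero-point energy comes next, with a 13.6 kcal/mol barrier in electronic energy with zero-point energy above the separated molecules at ωB97M-V/def2-TZVP//B3LYP-D3(BJ)/def2-SVP in the gas phase. Enthalpy brings a 13.1 kcal/mol barrier in enthalpy above the separated molecules at ωB97M-V/def2-TZVP//B3LYP-D3(BJ)/def2-SVP in the gas phase. The calculation then reaches free energy, with a 25.4 kcal/mol barrier in free energy (harmonic, 1 atm) above the separated molecules at ωB97M-V/def2-TZVP//B3LYP-D3(BJ)/def2-SVP in the gas phase.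

The treatment of low modes after Grimme gives each vibration an entropy between that of a harmonic oscillator and that of a free rotor, closer to the rotor the softer the vibration, while zero-point energy and enthalpy stay harmonic. That treatment yields a 26.6 kcal/mol barrier in free energy (low modes after Grimme, 1 atm) above the separated molecules at ωB97M-V/def2-TZVP//B3LYP-D3(BJ)/def2-SVP in the gas phase. A change of standard state then leads to a 23.5 kcal/mol barrier in free energy (harmonic, 1 M) above the separated molecules at ωB97M-V/def2-TZVP//B3LYP-D3(BJ)/def2-SVP in the gas phase and a 24.7 kcal/mol barrier in free energy (low modes after Grimme, 1 M) above the separated molecules at ωB97M-V/def2-TZVP//B3LYP-D3(BJ)/def2-SVP in the gas phase.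

From where is the barrier counted? The complex of the two partners offers a second zero. Here the electronic count comes to a 16.5 kcal/mol barrier in electronic energy above the complex of the two partners at ωB97M-V/def2-TZVP//B3LYP-D3(BJ)/def2-SVP in the gas phase. The same complex serves as the zero for a 17.0 kcal/mol barrier in electronic energy with zero-point energy above the complex of the two partners at ωB97M-V/def2-TZVP//B3LYP-D3(BJ)/def2-SVP in the gas phase and a 15.9 kcal/mol barrier in enthalpy above the complex of the two partners at ωB97M-V/def2-TZVP//B3LYP-D3(BJ)/def2-SVP in the gas phase. In free energy it gives a 19.6 kcal/mol barrier in free energy (harmonic, 1 atm) above the complex of the two partners at ωB97M-V/def2-TZVP//B3LYP-D3(BJ)/def2-SVP in the gas phase and a 19.6 kcal/mol barrier in free energy (harmonic, 1 M) above the complex of the two partners at ωB97M-V/def2-TZVP//B3LYP-D3(BJ)/def2-SVP in the gas phase. With low modes after Grimme it gives an 18.5 kcal/mol barrier in free energy (low modes after Grimme, 1 atm) above the complex of the two partners at ωB97M-V/def2-TZVP//B3LYP-D3(BJ)/def2-SVP in the gas phase and an 18.5 kcal/mol barrier in free energy (low modes after Grimme, 1 M) above the complex of the two partners at ωB97M-V/def2-TZVP//B3LYP-D3(BJ)/def2-SVP in the gas phase. Counted from the complex of the two partners the barrier in electronic energy at B3LYP-D3(BJ)/def2-SVP in the gas phase is 5.8 kcal/mol higher than counted from the separated molecules. One caution: in a basis of this size each partner borrows the other's basis functions once the two are close, which lowers the complex and the transition state by a few kcal/mol against the separated molecules (basis-set superposition).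

The step ends in the ring. The path has a -46.1 kcal/mol reaction energy in electronic energy between the minima at the two ends of the path at ωB97M-V/def2-TZVP//B3LYP-D3(BJ)/def2-SVP in the gas phase. The same path shows a -44.7 kcal/mol reaction energy in electronic energy between the minima at the two ends of the path at B3LYP-D3(BJ)/def2-SVP in the gas phase. The free molecules have a -51.3 kcal/mol reaction energy in electronic energy between the separate, relaxed molecules of the two sides at ωB97M-V/def2-TZVP//B3LYP-D3(BJ)/def2-SVP in the gas phase. The blind forecast of -42.0 kcal/mol for the reaction energy in electronic energy between the separate, relaxed molecules of the two sides at ωB97M-V/def2-TZVP//B3LYP-D3(BJ)/def2-SVP in the gas phase turned out 9.3 kcal/mol too high.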